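As drawn, the reactant `C=[C:8]([CH2:3][OH:6])C(C)=[C:9]=[NH:2]` carries three groups on C8: a terminal methylene, the hydroxymethyl carbon C3 with its oxygen O6 and hydroxyl hydrogen H6, and a methyl-bearing carbon that continues into the cumulated unit made of C9 and N2. With labels the step is written `C=[C:8](C(C)=[C:9]=[NH:2])[CH2:3][OH:6]>>[O:6]=[CH2:3].C=[C:8]1C(C)=[C:9]1[NH2:2]`. The products are `[CH2:3]=[O:6]` and `C=[C:8]1C(C)=[C:9]1[NH2:2]`. Two bonds form and two bonds break. C8-C9 forms and closes a three-membered ring. N2-H6 forms, so that the nitrogen ends as an amino group. C3-C8 breaks, and O6-H6 breaks. In the drawn structures C3-O6 rises to a double bond, while N2-C9 drops to a single bond. The six reacting atoms H6, O6, C3, C8, C9 and N2 make up the ring of the transition state.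

From the structures alone, the forecaster reasoned that the nitrogen of the cumulated unit would accept the hydroxyl hydrogen readily and that the departing carbonyl fragment should help the step along. Against this the forecaster thought that the small unsaturated ring and the loss of the cumulated double bonds would make the product costly. The transition state was therefore expected to be late. The barrier was expected to lie above that of an ordinary fragmentation of this type. On the sequence, the forecaster judged the hydrogen shift to be the easiest motion, so O6-H6 should change before C3-C8. The forecaster argued that the hydrogen motion and the rearrangement of the heavy atoms would differ in timing, so the path should run through its single transition state in two stages.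

Following the path calls for two conventions. For the energies, barriers are counted from the minimum at the reactant end of the path; unless something else is named they are given in electronic energy, in the gas phase, at B3LYP-D3(BJ)/def2-SVP. For the bonds, the bond orders are of Wiberg's kind, in the IAO basis.

The place to look near the reactant end is the pair of contacts that are to become bonds, H6 toward N2 and C8 toward C9, beside the two bonds that are to be given up. The calculation gives this position for the atoms: 2% into the stretch of the path in which the bonds change, the electronic energy at B3LYP-D3(BJ)/def2-SVP in the gas phase stands at 25.1 kcal/mol above the minimum at the reactant end of the path; C8-C9 is 2.22 Å long (bond order 0.04), N2-H6 is 1.90 Å long (0.06), C3-C8 is 1.69 Å long (0.92), O6-H6 is 0.98 Å long (0.81).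

The next question is how high the path goes. At its top the calculation gives a 74.5 kcal/mol barrier in electronic energy above the minimum at the reactant end of the path at B3LYP-D3(BJ)/def2-SVP in the gas phase. On the same geometries the calculation gives an 80.3 kcal/mol barrier in electronic energy above the minimum at the reactant end of the path at ωB97M-V/def2-TZVP//B3LYP-D3(BJ)/def2-SVP in the gas phase. On the height, the blind forecast of 55.0 kcal/mol for the barrier in electronic energy above the minimum at the reactant end of the path at B3LYP-D3(BJ)/def2-SVP in the gas phase came out 19.5 kcal/mol too low.

Where on the path does this top lie? By the calculation, the transition state lies at 57% of the stretch of the path in which the bonds change. On the position, the blind forecast that the transition state would be late holds: judged by how far the bond changes have come, the transition state is late.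

Do the hydrogen transfer and the carbon-carbon cleavage separate from each other? According to the calculation, O6-H6 reaches half of its change at 51% of the stretch of the path in which the bonds change, and C3-C8 reaches half of its change at 52% of that stretch. On the sequence, the blind forecast that O6-H6 would change before C3-C8 along the path stays open: the calculation does not settle it. On the shape of the path, the forecast that the path would run in two stages does not hold: the path runs in one stage.

What remains to inspect is the product end, where the three-membered ring, the amino group and the separating carbonyl fragment can be read from the same four distances. By the calculation, 96% into the stretch of the path in which the bonds change, the electronic energy at B3LYP-D3(BJ)/def2-SVP in the gas phase stands at 55.6 kcal/mol above the minimum at the reactant end of the path; C8-C9 is 1.54 Å long (bond order 0.92), N2-H6 is 1.03 Å long (0.82), C3-C8 is 2.49 Å long (0.06), O6-H6 is 1.72 Å long (0.08).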